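A: At the reactant end of the path lies an open chain, `[CH2:3]=[CH:5]CCCC/[CH:4]=[CH:9]/[CH:2]=[CH:6]/C(F)(F)F`. It is one molecule, and both reacting parts belong to it. C6 carries the trifluoromethyl group. C6 and C2 share a double bond, C9 and C4 share a second one, and C9-C2 is the single bond between them.

B: And the other part of the chain?

A: From C4 a tether of four methylene groups runs to C5, and C5 shares a double bond with the terminal C3.

B: Draw the step with the labels on.

A: With labels on the reacting atoms, it runs `FC(F)(F)/[CH:6]=[CH:2]/[CH:9]=[CH:4]/CCCC[CH:5]=[CH2:3]>>FC(F)(F)[C@@H:6]1[CH2:3][C@@H:5]2CCCC[C@@H:4]2[CH:9]=[CH:2]1`. As drawn, from left to right, this step is an intramolecular Diels-Alder reaction.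

B: What does the drawing demand of the bonds?

A: C4-C5 forms and C6-C3 forms. C9-C2 rises to a double bond. C4-C9, C2-C6 and C5-C3 each drop to a single bond.

B: And the rings as drawn?

A: The drawn product has two six-membered rings that share one carbon-carbon bond. One ring holds the four methylene groups of the tether. The other ring carries the trifluoromethyl group and one double bond. The shared bond is C4-C5.

B: Then we watch C4-C5 and C6-C3 along the path. What are the terms?

A: The level is B3LYP-D3(BJ)/def2-SVP in the gas phase, the energies are given in electronic energy and a barrier is counted from the minimum at the reactant end of the path, unless something else is named. By bond order is meant the Wiberg bond order in the IAO basis.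

B: Where do C4, C5, C6 and C3 stand at an opening point of the stretch?

A: 27% of the way along the stretch of the path in which the bonds change, the electronic energy at B3LYP-D3(BJ)/def2-SVP in the gas phase lies 15.8 kcal/mol above the minimum at the reactant end of the path; C4-C5 measures 2.56 Å (bond order 0.12), C6-C3 measures 2.40 Å (0.16).

B: Where does the transition state lie?

A: The transition state comes at 47% of the stretch of the path in which the bonds change. There the ring fusion is cis.

B: How high does that saddle point stand?

A: In the calculation the step has a barrier of 19.9 kcal/mol above the minimum at the reactant end of the path, in electronic energy at B3LYP-D3(BJ)/def2-SVP in the gas phase. Beside it comes a barrier of 25.2 kcal/mol above the minimum at the reactant end of the path, in electronic energy at ωB97M-V/def2-TZVP//B3LYP-D3(BJ)/def2-SVP in the gas phase.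

B: How far have the two forming bonds come at the transition state?

A: At the transition state the two forming bonds stand, on average, at 36% of their change in bond order; under 40% counts as early and over 60% as late, so it is early; the per cent of the stretch measures something else, the place on the way. Along the path the bonds change in one stage.

B: Then C4-C5 and C6-C3 toward the close of the stretch: what lengths and bond orders do they reach?

A: 96% of the way along the stretch of the path in which the bonds change, the electronic energy at B3LYP-D3(BJ)/def2-SVP in the gas phase lies 19.7 kcal/mol below the minimum at the reactant end of the path; C4-C5 measures 1.77 Å (bond order 0.90), C6-C3 measures 1.65 Å (0.94). The path goes on beyond the point at 96% of that stretch: the energy there is still 20.7 kcal/mol above the minimum at the product end of the path. The calculation gives a reaction energy that comes to -40.4 kcal/mol between the minima at the two ends of the path, in electronic energy at B3LYP-D3(BJ)/def2-SVP in the gas phase.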